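`Br[C:4]([CH:6]=[C:1]=[O:5])=[O:9].FC(F)(F)[CH:10]=[O:8]>>FC(F)(F)[C@H:10]1[O:9][C:4](Br)=[CH:6][C:1](=[O:5])[O:8]1`

`Br[C:4]([CH:6]=[C:1]=[O:5])=[O:9].[CH2:10]=[O:8]>>Br[C:4]1=[CH:6][C:1](=[O:5])[O:8][CH2:10][O:9]1`

The pair shown is made of two reactions of a single class: from left to right as drawn, a [4+2] cycloaddition of an alpha-oxoketene with a carbonyl compound to a 1,3-dioxin-4-one each time.

The single change between the two structures is the group on C10: a trifluoromethyl group in the trifluoromethyl member, a hydrogen in the hydrogen member. On the left-hand side of each reaction stand two separate molecules. One, shared by both members, is the alpha-oxoketene, a chain O5, C1, C6, C4 in which C4 carries bromine and the carbonyl oxygen O9. The other is the carbonyl compound, with C10 doubly bonded to O8: trifluoroacetaldehyde in the trifluoromethyl member, formaldehyde in the hydrogen member. On the right-hand side of each reaction stands one molecule, a six-membered ring of C1, C6, C4, O9, C10 and O8, with bromine on C4 and O5 as a carbonyl oxygen on C1. Two bonds are new in it: O9-C10 and C1-O8 form. O9-C4, C6-C1 and C10-O8 each drop to a single bond, and C4-C6 rises to a double bond. The changed group stands directly on C10 on both sides, and C10 is an atom whose bonds change.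

Structures are not part of the comparison: reactants and products are those optimised at B3LYP-D3(BJ)/def2-SVP for both levels; for both members the reaction energy is taken between the separate, relaxed molecules of the two sides, right-hand side less left-hand side; reaction energies are ranked with their signs, the more negative being the lower, and not ranked at 1.0 kcal/mol or less apart; neither the kind of energy nor the medium changes: each number is an electronic reaction energy in the gas phase.

The trifluoromethyl member has a reaction energy of -17.6 kcal/mol at B3LYP/def2-SVP, the hydrogen member one of -20.4 kcal/mol; the hydrogen member's reaction energy is the lower of the two, by 2.8 kcal/mol.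

The trifluoromethyl member's reaction energy at B3LYP-D3(BJ)/def2-SVP amounts to -22.2 kcal/mol, the hydrogen member's to -23.9 kcal/mol; the hydrogen member's reaction energy is the lower of the two, by 1.7 kcal/mol.

The difference, the hydrogen member's reaction energy less the trifluoromethyl member's, is itself a reaction energy: that of a formal exchange, the hydrogen member's reaction run forwards and the trifluoromethyl member's run backwards.

Putting B3LYP-D3(BJ)/def2-SVP in place of B3LYP/def2-SVP shifts the trifluoromethyl member's reaction energy by -4.6 kcal/mol and the hydrogen member's by -3.5 kcal/mol; that takes the difference from -2.8 kcal/mol to -1.7 kcal/mol: a change of 1.1 kcal/mol.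

Within the class (824 counted pairs from 468 reactions), a pair's difference changes by a median of 0.5 kcal/mol, against 5.6 kcal/mol for a reaction energy alone, both as sizes; in eight pairs out of ten the change is 1.1 kcal/mol or less; 568 pairs can be ranked at B3LYP/def2-SVP, and at B3LYP-D3(BJ)/def2-SVP the ranking is unchanged in 499, reversed in 1 and lost, as too close, in 68; that count includes this pair.

Looking ahead to the next pair of this class, no correction is applied: the difference at B3LYP/def2-SVP is taken over at B3LYP-D3(BJ)/def2-SVP, and eight times out of ten that misses by 1.1 kcal/mol or less; the lower member stays the lower in 499 of 568 pairs that can be ranked; for a single reaction energy the median shift is 5.6 kcal/mol, two times the difference's 0.5 kcal/mol or more; the 1.1 kcal/mol reflects how the differences scatter, not how accurate either level is.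

For this pair the rule is off by 1.1 kcal/mol, a miss within the 1.1 kcal/mol that covers eight pairs in ten; the hydrogen member stays the lower member, at B3LYP/def2-SVP and at B3LYP-D3(BJ)/def2-SVP.

How often such an estimate holds was counted on some computed cases of the class; for further cases it may hold less often.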